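`CCC[C@@:5]1(C)[CH2:8][C:4](=O)[O:1]1>>CCC[C:5](C)=[CH2:8].O=[C:4]=[O:1]`

`C[C@@:5]1(c2ccc(Br)cc2)[CH2:8][C:4](=O)[O:1]1>>C[C:5](c1ccc(Br)cc1)=[CH2:8].O=[C:4]=[O:1]`

The two reactions drawn here belong to one class: read from left to right, each is a loss of carbon dioxide from a beta-lactone ([2+2] cycloreversion to an alkene).

The propyl member and the 4-bromophenyl member both start from a four-membered ring made of O1, C4, C8 and C5. C4 is the carbonyl carbon of the lactone: it carries an exocyclic oxygen by a double bond and is joined to the ring oxygen O1 and to the methylene carbon C8. C5 is a quaternary ring carbon, bonded to O1, to C8, to a methyl group and to one other substituent. In both members the bonds C8-C4 and C5-O1 break, and no new bond forms between atoms that were unbonded. C8-C5 rises to a double bond, and O1-C4 rises to a double bond. The one group that is changed is the other substituent on C5, and it stands directly on this reacting atom. In the propyl member it is an open chain of three carbons; in the 4-bromophenyl member it is a benzene ring with bromine para to the attachment point. The products are carbon dioxide, built from C4, O1 and the exocyclic oxygen, and an alkene with a methylene end at C8 and both substituents of C5 still in place.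

Electronic energy and the gas phase hold for every barrier here; which barrier is the lower is said only for gaps over 1.0 kcal/mol; for either member a barrier is the height above the reactant at its lowest located minimum; the geometries come from B3LYP-D3(BJ)/def2-SVP for both levels.

The propyl member's barrier stands at 33.5 kcal/mol and the 4-bromophenyl member's at 30.7 kcal/mol at B3LYP-D3(BJ)/def2-SVP; the gap is 2.8 kcal/mol, and the lower barrier is the 4-bromophenyl member's.

At ωB97M-V/def2-TZVP, the propyl member has a barrier of 38.0 kcal/mol and the 4-bromophenyl member one of 37.5 kcal/mol; with 0.5 kcal/mol between the two, the barriers are too close to call.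

Set against B3LYP-D3(BJ)/def2-SVP, ωB97M-V/def2-TZVP moves the propyl member's barrier by +4.5 kcal/mol and the 4-bromophenyl member's by +6.8 kcal/mol; taken as the 4-bromophenyl member's barrier less the propyl member's, the gap is -2.8 kcal/mol at B3LYP-D3(BJ)/def2-SVP and -0.5 kcal/mol at ωB97M-V/def2-TZVP, a move of 2.3 kcal/mol.

With 196 pairs of 106 reactions of this class counted, the sizes of the moves have these medians: 6.1 kcal/mol for a barrier, 0.8 kcal/mol for a gap; for eight of ten gaps the move is 2.0 kcal/mol or less; 151 of the pairs have a gap that is called at B3LYP-D3(BJ)/def2-SVP: at ωB97M-V/def2-TZVP the order is kept in 119 of these, turned round in 4 and too close to call in 28; this pair is among those counted.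

For a further pair of this class, take the gap at B3LYP-D3(BJ)/def2-SVP as the estimate of the gap at ωB97M-V/def2-TZVP, usually to within 2.0 kcal/mol; a barrier by itself moves by 6.1 kcal/mol in the median, at least twice as far as a gap (0.8 kcal/mol); what is counted is how the change of level carries through a pair, not the error of either level.

For this pair the gap's move is 2.3 kcal/mol: beyond the 2.0 kcal/mol of eight in ten; the 4-bromophenyl member has the lower barrier at B3LYP-D3(BJ)/def2-SVP; at ωB97M-V/def2-TZVP the two are too close to call.

How often such an estimate holds was counted on some computed cases of the class; for further cases it may hold less often.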